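How do I read this step from its structures, and what can I say about its barrier?

Start with the drawing: `CS[C:9](=[S:8])[O:2][c:1]1ccccc1C1OCCO1>>CS[C:9]([S:8][c:1]1ccccc1C1OCCO1)=[O:2]`. As drawn, from left to right, this step is a 1,3 shift of an aryl group from oxygen to sulfur in O-aryl thiono compounds. Take the reactant atom by atom. C1 is a carbon of a benzene ring, and it carries O2. The ring carbon next to C1 carries a five-membered cyclic acetal, a ring of three carbons and two oxygens joined to the benzene ring through the carbon that stands between the two oxygens. O2 is bonded to C1 on one side and to C9 on the other, which places it between the benzene ring and the thiocarbonyl group. C9 has three partners: O2, S8 by a double bond, and a methylthio group joined through its sulfur. S8 is terminal, bonded to C9 alone.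

Four atoms carry the change: C1, O2, C9 and S8. C1-O2 breaks and C1-S8 forms. O2-C9 rises to a double bond and C9-S8 drops to a single bond. In the product, C1 bears S8, and C9 is a carbonyl carbon with O2 as its oxygen and two sulfur atoms beside it, S8 and the sulfur of the methylthio group.

On geometries from B3LYP-D3(BJ)/def2-SVP throughout: electronic energies in the gas phase, with barriers from the reactant at its lowest located minimum. From M06-2X/def2-TZVP to ωB97M-V/def2-TZVP this step's barrier goes from 44.4 kcal/mol to 41.9 kcal/mol: by -2.5 kcal/mol. In its class 253 steps are computed alike, median move -2.6 kcal/mol; between -2.8 kcal/mol and -2.4 kcal/mol fall eight of ten moves: this step lies inside that span. On a next step computed alike the M06-2X/def2-TZVP barrier and the class's median together estimate the barrier that ωB97M-V/def2-TZVP would give, allowance 0.2 kcal/mol: eight of ten or more of the counted steps lay inside. The bare distance between this step's two barriers is 2.5 kcal/mol; counting the median in, the sum is 41.8 kcal/mol, the distance 0.1 kcal/mol: within the allowance. This step belongs to the 253 steps counted.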